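What can be read off the drawings alone? In `CC(=O)[CH:4]=[N+:2]=[N-:5]` the carbon C4 bears an acetyl group and a hydrogen, and is joined through N2 to the terminal nitrogen N5. In `CS/[CH:9]=[CH:8]/C` the alkene carbon C9 carries a methylthio group, and C8 carries a methyl group on the opposite side of the double bond. In `CS[C@H:9]1[C@H:4](C(C)=O)[N:2]=[N:5][C@@H:8]1C` two new bonds appear: C4-C9 forms and N5-C8 forms. The product ring as drawn has five members.

How would one estimate the energies from this alone? The forecaster reasoned that the acetyl group should make the diazo partner electron-poor. It reasoned that the sulfur group would push electron density toward the carbon remote from sulfur. The forecaster judged that this electronic pairing would help only to a middling degree. It thought that substituents on both alkene carbons would add some cost, so it expected a barrier in the usual range for such additions. For the reaction energy, the forecaster reasoned that trading two pi bonds for two sigma bonds should release a good deal of energy. It expected part of that release to be given back, since the acetyl group would stop conjugating with the diazo carbon.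

Before any number, what does an energy mean in what comes next? The convention: unless something else is named, an energy here is an electronic energy at ωB97M-V/def2-TZVP on geometries from B3LYP-D3(BJ)/def2-SVP in the gas phase, and a barrier is counted from the separated molecules. For the saddle point, where the reacting atoms make a ring of five, the result is a 19.6 kcal/mol barrier in electronic energy above the separated molecules at ωB97M-V/def2-TZVP//B3LYP-D3(BJ)/def2-SVP in the gas phase. On that height: the blind forecast of 20.0 kcal/mol for the barrier in electronic energy above the separated molecules at ωB97M-V/def2-TZVP//B3LYP-D3(BJ)/def2-SVP in the gas phase lies 0.4 kcal/mol over the calculated value and counts as a hit. The blind forecast of -32.0 kcal/mol for the reaction energy in electronic energy between the separate, relaxed molecules of the two sides at ωB97M-V/def2-TZVP//B3LYP-D3(BJ)/def2-SVP in the gas phase lies 1.4 kcal/mol over the calculated value and counts as a hit.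

Which kind of energy is being quoted? With vibrations in their ground state counted, the same saddle point has a 21.1 kcal/mol barrier in electronic energy with zero-point energy above the separated molecules at ωB97M-V/def2-TZVP//B3LYP-D3(BJ)/def2-SVP in the gas phase. The enthalpy of activation is the difference in heat content between saddle point and starting molecules, thermal energy included. Here that is a 20.4 kcal/mol barrier in enthalpy above the separated molecules at ωB97M-V/def2-TZVP//B3LYP-D3(BJ)/def2-SVP in the gas phase. What does the free energy do? Going from electronic energy to free energy (harmonic, 1 atm) at B3LYP-D3(BJ)/def2-SVP in the gas phase raises the barrier, counted from the separated molecules, by 14.8 kcal/mol. This leads to a 34.4 kcal/mol barrier in free energy (harmonic, 1 atm) above the separated molecules at ωB97M-V/def2-TZVP//B3LYP-D3(BJ)/def2-SVP in the gas phase. With the low modes treated differently, and with the other standard state, the calculation arrives at a 33.0 kcal/mol barrier in free energy (low modes after Grimme, 1 M) above the separated molecules at ωB97M-V/def2-TZVP//B3LYP-D3(BJ)/def2-SVP in the gas phase.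

And what if the geometries stay and only the level changes? Side by side, the barrier in electronic energy above the separated molecules in the gas phase, always with the saddle point and the minima on both sides as optimised at B3LYP-D3(BJ)/def2-SVP, comes to 14.3 kcal/mol at B3LYP-D3(BJ)/def2-SVP, 22.9 kcal/mol at B3LYP/6-31G(d), 13.0 kcal/mol at B3LYP-D3(BJ)/6-31G(d) and 19.6 kcal/mol at ωB97M-V/def2-TZVP. Against the geometry's own level, going from B3LYP-D3(BJ)/def2-SVP to B3LYP/6-31G(d)//B3LYP-D3(BJ)/def2-SVP, in electronic energy in the gas phase, raises the barrier, counted from the separated molecules, by 8.7 kcal/mol. Likewise, going from B3LYP-D3(BJ)/def2-SVP to B3LYP-D3(BJ)/6-31G(d)//B3LYP-D3(BJ)/def2-SVP, in electronic energy in the gas phase, lowers the barrier, counted from the separated molecules, by 1.2 kcal/mol.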